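Which number is the barrier of this step: `C[Si](C)(C)[c:7]1o[cH:3][cH:5][cH:4]1.FC[CH:8]=[O:9]>>C[Si](C)(C)[C@:7]12O[C@H:3]([CH:5]=[CH:4]1)[O:9][C@@H:8]2CF`?

Let us start with the bonds. Two new bonds have to be made, C7-C8 and C3-O9. C7 bears the trimethylsilyl group and sits next to the ring oxygen; C8 is the carbonyl carbon, and it carries the fluoromethyl group. C3 is the ring carbon on the far side of that ring oxygen, and O9 is the carbonyl oxygen. No bond breaks outright, as drawn. C4-C5 rises to a double bond. C7-C4 and C5-C3 each drop to a single bond, and C8-O9 drops to a single bond as well. The ring oxygen ends up as a bridge between C7 and C3. At the transition state the reacting atoms form a ring of six atoms, and the shape is endo.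

The step drawn here, read from left to right, is a hetero-Diels-Alder reaction of a diene with a heterodienophile.

Now your question. How high is the saddle point, in which kind of energy, and measured from where? Those are three separate choices, so we will take them one at a time.

Energies are given in electronic energy at ωB97M-V/def2-TZVP//B3LYP-D3(BJ)/def2-SVP in the gas phase and a barrier is counted from the separated molecules, unless something else is named. On that convention the step carries a 21.2 kcal/mol barrier above the separated molecules, in electronic energy at ωB97M-V/def2-TZVP//B3LYP-D3(BJ)/def2-SVP in the gas phase.

Let us go through the kinds of energy in turn. Zero-point energy comes in next, and the step shows a 23.7 kcal/mol barrier above the separated molecules, in electronic energy with zero-point energy at ωB97M-V/def2-TZVP//B3LYP-D3(BJ)/def2-SVP in the gas phase. Enthalpy is the following kind, with a 22.5 kcal/mol barrier above the separated molecules, in enthalpy at ωB97M-V/def2-TZVP//B3LYP-D3(BJ)/def2-SVP in the gas phase.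

The barrier that enters the rate constant is the difference between the transition state and the starting point, at a given temperature and standard state. The calculation places a 38.5 kcal/mol barrier above the separated molecules, in free energy (harmonic, 1 atm) at ωB97M-V/def2-TZVP//B3LYP-D3(BJ)/def2-SVP in the gas phase. Treating the low modes differently gives a 38.3 kcal/mol barrier above the separated molecules, in free energy (low modes after Grimme, 1 atm) at ωB97M-V/def2-TZVP//B3LYP-D3(BJ)/def2-SVP in the gas phase. With the other standard state, the harmonic treatment gives a 36.7 kcal/mol barrier above the separated molecules, in free energy (harmonic, 1 M) at ωB97M-V/def2-TZVP//B3LYP-D3(BJ)/def2-SVP in the gas phase. The low-mode treatment at that standard state gives a 36.4 kcal/mol barrier above the separated molecules, in free energy (low modes after Grimme, 1 M) at ωB97M-V/def2-TZVP//B3LYP-D3(BJ)/def2-SVP in the gas phase.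

Where does the count begin? The two partners also form a complex, and that minimum is a second zero. The same saddle point then carries a 27.0 kcal/mol barrier above the complex of the two partners, in electronic energy at ωB97M-V/def2-TZVP//B3LYP-D3(BJ)/def2-SVP in the gas phase. In free energy the step carries a 31.2 kcal/mol barrier above the complex of the two partners, in free energy (harmonic, 1 M) at ωB97M-V/def2-TZVP//B3LYP-D3(BJ)/def2-SVP in the gas phase.

How far apart do the two zeros lie? Counted from the complex of the two partners the barrier in electronic energy at B3LYP-D3(BJ)/def2-SVP in the gas phase is 9.5 kcal/mol higher than counted from the separated molecules. Keep basis-set superposition in mind: with a double-zeta basis, partners that sit close use each other's basis functions, so the complex and the saddle point both come out a few kcal/mol too low relative to the separated molecules.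

Where does the step lead? The path has a reaction energy that comes to 13.3 kcal/mol between the minima at the two ends of the path, in electronic energy at B3LYP-D3(BJ)/def2-SVP in the gas phase. The step carries a reaction energy that comes to 7.6 kcal/mol between the minima at the two ends of the path, in electronic energy at ωB97M-V/def2-TZVP//B3LYP-D3(BJ)/def2-SVP in the gas phase.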